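`C/[CH:9]=[CH:2]/[CH:6]=[CH:7]/C=O.C[CH:8]=[O:4]`

Let us start with the ring of six reacting atoms at the saddle point: O4, C8, C7, C6, C2, C9, and back to O4. We draw the two partners beside it, the dienal `C/[CH:9]=[CH:2]/[CH:6]=[CH:7]/C=O` and acetaldehyde `C[CH:8]=[O:4]`. The four carbons C9, C2, C6 and C7 come from the dienal, which carries a methyl group on C9 and a formyl group on C7. C8 and O4 are the carbonyl pair of acetaldehyde.

Now we read the bonds off the drawing. C7-C8 forms and C9-O4 forms, two new bonds, and they close the ring of `C[C@@H:9]1[CH:2]=[CH:6][C@H:7](C=O)[C@H:8](C)[O:4]1`. C7-C6 drops to a single bond, and C2-C9 drops to a single bond. C6-C2 rises to a double bond. C8-O4 drops to a single bond. The saddle point has the dienal s-cis, and the approach is endo.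

The saddle point and the minima on both sides were optimised at B3LYP-D3(BJ)/def2-SVP in the gas phase; each further level is a single point on those structures. What we want to know at the whiteboard is this: how high is the barrier at the level of the geometries, and what number comes out for the same step at the two further levels?

A convention before any energy: unless something else is named, an energy here is an electronic energy at B3LYP-D3(BJ)/def2-SVP in the gas phase, and a barrier is counted from the separated molecules.

At the geometries' own level we have a barrier of 18.8 kcal/mol in electronic energy above the separated molecules at B3LYP-D3(BJ)/def2-SVP in the gas phase. For the whole step the calculation finds a -19.5 kcal/mol reaction energy in electronic energy between the separate, relaxed molecules of the two sides at B3LYP-D3(BJ)/def2-SVP in the gas phase.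

We keep to the same name and take the second basis set next. Here the step has a barrier of 18.7 kcal/mol in electronic energy above the separated molecules at B3LYP-D3(BJ)/6-31G(d)//B3LYP-D3(BJ)/def2-SVP in the gas phase. For the shift, going from B3LYP-D3(BJ)/def2-SVP to B3LYP-D3(BJ)/6-31G(d)//B3LYP-D3(BJ)/def2-SVP, in electronic energy in the gas phase, moves the barrier, counted from the separated molecules, by 0.0 kcal/mol, which counts as about the same. The reaction energy comes out as a -19.2 kcal/mol reaction energy in electronic energy between the separate, relaxed molecules of the two sides at B3LYP-D3(BJ)/6-31G(d)//B3LYP-D3(BJ)/def2-SVP in the gas phase.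

Then the third level on our list. The computed value is a barrier of 23.5 kcal/mol in electronic energy above the separated molecules at M06-2X/def2-TZVP//B3LYP-D3(BJ)/def2-SVP in the gas phase, and beside it stands a -22.6 kcal/mol reaction energy in electronic energy between the separate, relaxed molecules of the two sides at M06-2X/def2-TZVP//B3LYP-D3(BJ)/def2-SVP in the gas phase. As for the shift against the level of the geometries, going from B3LYP-D3(BJ)/def2-SVP to M06-2X/def2-TZVP//B3LYP-D3(BJ)/def2-SVP, in electronic energy in the gas phase, raises the barrier, counted from the separated molecules, by 4.7 kcal/mol.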